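How high is the barrier to taking the tert-butyl group off this carbamate? I write the step down as drawn: `C(=C1\N([C:4]([O:3][C:6](C)([CH3:5])C)=[O:8])C(=CC1=O)C)/c1cc(C)n(c1C)-c1c(cccc1)C(F)(F)F>>c1c(c(ccc1)C(F)(F)F)-n1c(c(/C=C2\C(=O)C=C(C)N2[C:4]([OH:8])=[O:3])cc1C)C.C[C:6](=[CH2:5])C`. The reaction is a loss of isobutene from a tert-butyl carbamate.

I read the structures. C4 is the carbamate carbon. It carries O8 and O3, and it is bonded to the ring nitrogen. That nitrogen belongs to a five-membered ring. O3 carries C6. C6 is the central carbon of the tert-butyl group: it bears O3, C5 and two methyl groups. C5 is a methyl carbon, and it holds H5. The pyrrole and the aryl ring with its trifluoromethyl group stand beyond the five-membered ring. As drawn, none of their bonds forms or breaks.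

Now I list the bonds. One bond forms: O8-H5. Two bonds break: O3-C6 and C5-H5. The drawing shows other changes as well. C4-O8 drops to a single bond. C4-O3 turns into a double bond. C6-C5 becomes double. In the reactant H5 is bonded to C5. In the product it is bonded to O8.

What are the two breaking bonds like in the reactant? The computation gives an O3-C6 distance of 1.47 Å at the reactant end and a C5-H5 distance of 1.09 Å in the path's first minimum.

Now the saddle point. Does H5 stand closer to C5 or to O8 there? How wide has the gap between O3 and C6 become? The saddle point shows O8-H5 of length 1.41 Å and O3-C6 at 2.22 Å and C5-H5 at 1.25 Å at the transition state.

How far has each bond changed there? I need one term for that: the Wiberg bond orders are those of GFN2-xTB. I take the three bonds that form or break: O8-H5 with a bond order of 0.27 at the transition state, O3-C6 with a bond order of 0.18 and C5-H5 with a bond order of 0.55.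

What about the two carbon-oxygen bonds on C4, and the bond between C6 and C5? The computed structure shows C4-O8 with a bond order of 1.36, C4-O3 with a bond order of 1.46 and C6-C5 with a bond order of 1.36.

I have the geometry, and I turn to the energy. Here barriers count from the minimum on the reactant side, as gas-phase electronic energy. The source of both geometries and energies is OrbMol v2 (a neural network potential). The potential aims to copy ωB97M-V with def2-TZVPD. A small network taught on like steps at the potential's target DFT level corrected each electronic energy.

I come back to my question. For this step the computation yields a barrier that comes to 41.0 kcal/mol. The path began from a single starting conformer.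

Where does the step finish? This step carries an 11.6 kcal/mol reaction energy between the two end minima, where the products remain together as one complex. Zero-point energy is left out of the electronic energies, while a hydrogen moves in this step.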